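`O=[C:6]([N:1]=[N+:3]=[N-:2])[c:4]1cccc(C2CCC2)c1`

The benzene ring of the reactant bears two groups. At C4 stands the carbonyl carbon C6, which carries a doubly bonded oxygen and N1, and N1 opens a chain of three nitrogens, N1, N3 and N2, the azide group; a cyclobutyl group stands meta to C4. The step as drawn is `O=[C:6]([N:1]=[N+:3]=[N-:2])[c:4]1cccc(C2CCC2)c1>>[N:2]#[N:3].O=[C:6]=[N:1][c:4]1cccc(C2CCC2)c1`. As drawn, from left to right, this step is a Curtius rearrangement. On the left stands one molecule, an acyl azide, in which the ring and the azide group are both joined to C6. On the right stand two molecules: dinitrogen, made up of N2 and N3, and an aryl isocyanate, in which the ring is joined through C4 to N1, and N1 in turn to C6. Two bonds break: C4-C6, which joined the ring to the carbonyl carbon, and N1-N3, which joined the inner nitrogen to the other two nitrogens of the azide group. One new bond forms, C4-N1, between the ring carbon and the inner nitrogen. C6-N1, a single bond in the azide, rises to a double bond in the isocyanate. N3-N2 is drawn double in the azide and triple in dinitrogen. On the left N3 bears a formal positive charge and N2 a formal negative charge; on the right no atom bears a formal charge. C6 has three neighbours on the left, and on the right two, N1 and the oxygen, each held by a double bond. One set of geometries, optimised at B3LYP-D3(BJ)/def2-SVP, serves both levels; the comparison is of electronic energies in the gas phase; reaction energies are differences between the separate, relaxed molecules of the two sides. At B3LYP-D3(BJ)/def2-SVP this step's reaction energy is -43.7 kcal/mol; at B3LYP-D3(BJ)/def2-TZVP it is -48.4 kcal/mol; the shift is -4.7 kcal/mol. Over 224 counted steps of this class, shifts run from -5.4 kcal/mol to -4.5 kcal/mol in eight cases of ten, with a median of -4.8 kcal/mol; this step is among those counted and lies inside that span. On a further step of the class, take 4.8 kcal/mol off the value at B3LYP-D3(BJ)/def2-SVP, and the result estimates that step's reaction energy at B3LYP-D3(BJ)/def2-TZVP, usually to within 0.6 kcal/mol, as far as that span reaches from the median; it is the shift's spread that the margin measures: how near either level comes to the true value is another matter. For this step the rule yields -43.7 kcal/mol less 4.8 kcal/mol, that is -48.5 kcal/mol; at B3LYP-D3(BJ)/def2-TZVP the calculation gives -48.4 kcal/mol; the two values lie 0.1 kcal/mol apart, inside the margin.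

How often such an estimate holds was counted on some computed cases of the class; for further cases it may hold less often.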